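The forecaster could see the drawn structures, the list of bonds that change, and the level and medium of the calculation. It could see no energy, no length and no bond order. The starting material is `CCOC(C)(C)N`, with labels `C[C:4](N)([O:6][CH2:5][CH3:2])[CH3:8]`. C4 carries a methyl group, an amino group, the ethoxy oxygen O6 and the methyl carbon C8. The products are `[CH2:8]=[C:4](C)N`, `[CH2:5]=[O:6]` and `[CH4:2]`. To get there, H8 has to leave C8 and travel to the end carbon of the ethyl group, C2. In bond terms, C8-H8 breaks and C2-H8 forms. C4-O6 breaks and C5-C2 breaks as well. The reacting atoms H8, C8, C4, O6, C5 and C2 form a ring of six atoms at the transition state.

From that drawing the forecaster reasoned that the hydrogen shift and both cleavages would happen in one cyclic motion. It thought the carbon-carbon bond of the ethyl group would be strong and without polarity to exploit. It reasoned that the methyl carbon receiving the hydrogen would have no means of steadying whatever character develops on it. Some help was expected from the oxygen lone pair pushing toward the new carbonyl group, and the forecaster thought the amino group would support the new double bond. To the forecaster this help would not pay for cutting two single bonds in one step. It therefore expected a barrier above that of ordinary ether eliminations of this ring type. The forecaster assumed that the products would lie above the starting material in energy and that the breaking bonds were strong. It concluded that both bonds would be greatly stretched at the top of the path, and that the carbon-carbon bond would be the more stretched of the two since it judged that bond the stiffer partner. With both fragments pictured as close to finished, the forecaster expected a late transition state.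

Now to the optimised structures, starting with the ether bond. The reactant minimum has C4-O6 at 1.44 Å at the reactant end of the path, and the saddle point has C4-O6 at 2.30 Å at the transition state. On this distance, the forecast of 2.05 Å for C4-O6 came out 0.25 Å too short. The ethyl carbon-carbon bond starts with C5-C2 at 1.52 Å at the reactant end of the path and is found with C5-C2 at 2.27 Å at the transition state. The forecast of 2.15 Å for C5-C2 came out 0.12 Å too short, which counts as a hit. But the guess that the carbon-carbon bond would be the more stretched of the two does not hold: C4-O6 has lengthened more. For the travelling hydrogen, C8-H8 at the transition state, 1.25 Å, is shorter than C2-H8, 1.58 Å.

Lengths tell only part of how far each bond has gone. A word on definitions comes in here: bond orders are Wiberg bond orders in the IAO basis and charges are IAO charges, at B3LYP-D3(BJ)/def2-SVP. By that measure C4-O6 has covered 86% of the way to its product bond order at the transition state, and C5-C2 has covered 64% of the way to its product bond order. On the hydrogen side, C8-H8 has covered 38% of the way to its product bond order, while C2-H8 has covered 30% of the way to its product bond order. As to the sequence, along the path C4-O6 changes before C5-C2, and along the path C8-H8 and C2-H8 change together. Across the set, on average the four forming and breaking bonds stand at 55% of their change in bond order at the transition state. Concerning the place of the saddle point on the path, the blind forecast that the transition state would be late does not hold: this is a central transition state.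

What remains is the height of the climb and the energy of the three fragments. The convention for both: unless something else is named, an energy here is an electronic energy at ωB97M-V/def2-TZVP on geometries from B3LYP-D3(BJ)/def2-SVP in the gas phase, and a barrier is counted from the minimum at the reactant end of the path. The calculation finds a 28.3 kcal/mol reaction energy in electronic energy between the minima at the two ends of the path at ωB97M-V/def2-TZVP//B3LYP-D3(BJ)/def2-SVP in the gas phase. The geometry method on its own yields a 79.4 kcal/mol barrier in electronic energy above the minimum at the reactant end of the path at B3LYP-D3(BJ)/def2-SVP in the gas phase. A second functional on the same geometries returns an 89.4 kcal/mol barrier in electronic energy above the minimum at the reactant end of the path at M06-2X/def2-TZVP//B3LYP-D3(BJ)/def2-SVP in the gas phase. The reference method of this account has an 88.6 kcal/mol barrier in electronic energy above the minimum at the reactant end of the path at ωB97M-V/def2-TZVP//B3LYP-D3(BJ)/def2-SVP in the gas phase. Against that number, the blind forecast of 80.0 kcal/mol for the barrier in electronic energy above the minimum at the reactant end of the path at ωB97M-V/def2-TZVP//B3LYP-D3(BJ)/def2-SVP in the gas phase came out 8.6 kcal/mol too low.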